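`FC(F)(F)[c:8]1[n:1][n:4][n:5](C2OCCO2)[n:3]1`

The bonds at stake are C8-N1, N5-N4, C8-N3, N4-N1 and N3-N5, all in this reaction: `FC(F)(F)[c:8]1[n:1][n:4][n:5](C2OCCO2)[n:3]1>>FC(F)(F)[C:8]#[N+:3][N-:5]C1OCCO1.[N:1]#[N:4]`. The step drawn here, read from left to right, is a loss of dinitrogen from a 2,5-disubstituted tetrazole to a nitrile imine. One molecule goes in and two come out. The reactant, `FC(F)(F)[c:8]1[n:1][n:4][n:5](C2OCCO2)[n:3]1`, has a central five-membered ring of four nitrogens and one carbon. Walking round that ring gives C8, N1, N4, N5 and N3, with N3 bonded back to C8. C8 is the one ring carbon, and it bears the trifluoromethyl group. N5 bears the other substituent, and N1, N4 and N3 bear none. That substituent is a saturated five-membered ring of three carbons and two oxygens, joined through the carbon lying between the two oxygens. Two bonds break: C8-N1 and N5-N4. Both are bonds of the central ring, and they are the two that hold the N1 and N4 pair in place. With both gone, that ring is open and the pair leaves as dinitrogen, `[N:1]#[N:4]`, with a triple bond between N1 and N4. No bond forms between atoms that were apart. The other product, `FC(F)(F)[C:8]#[N+:3][N-:5]C1OCCO1`, is an open chain of C8, N3 and N5. C8 bears the trifluoromethyl group and is triple-bonded to N3, N3 carries a formal positive charge, and N5 carries a formal negative charge and keeps its ring substituent. None of the bonds inside the trifluoromethyl group or the oxygen-bearing ring is among those that change. Counted from the minimum at the reactant end of the path: electronic energies, gas phase, geometries from B3LYP-D3(BJ)/def2-SVP throughout. -3.9 kcal/mol: by so much this step's barrier moves from B3LYP-D3(BJ)/def2-SVP, 42.7 kcal/mol, to B3LYP-D3(BJ)/def2-TZVP, 38.8 kcal/mol. Among the 55 steps of its class computed alike the median move is -3.4 kcal/mol; between -3.7 kcal/mol and -3.3 kcal/mol lie eight of ten: this step lies under the lower end of that span. A next step of this class computed alike: its barrier at B3LYP-D3(BJ)/def2-SVP plus the class's median, give or take 0.3 kcal/mol, is what to expect at B3LYP-D3(BJ)/def2-TZVP: it held in eight of ten or more of these steps. For this step the sum is 39.3 kcal/mol and the barrier at B3LYP-D3(BJ)/def2-TZVP 38.8 kcal/mol: 0.5 kcal/mol apart, outside the allowance; taken as it is, the barrier at B3LYP-D3(BJ)/def2-SVP misses that at B3LYP-D3(BJ)/def2-TZVP by 3.9 kcal/mol; this step is itself among the 55 steps counted.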